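Take the step as drawn, `C[C:1](C)=[S+:7][O-:3].C[Si](C)(C)[C:4]#[CH:6]>>C[Si](C)(C)[C:4]1=[CH:6][O:3][S:7][C:1]1(C)C`, and you can read off at once which groups sit on the reacting atoms. As drawn, from left to right, this step is a 1,3-dipolar cycloaddition of a sulfine (a thiocarbonyl oxide) to an alkyne. What do you find on the left? The sulfine `C[C:1](C)=[S+:7][O-:3]` carries two methyl groups on C1, and C1 is doubly bonded to S7, which bears the formal positive charge and is bonded to O3, the atom with the formal negative charge. Its partner `[CH:6]#[C:4][Si](C)(C)C` has a trimethylsilyl group on C4, while C6, at the other end of the triple bond, carries a hydrogen. And on the right? The product `C[C:1]1(C)[S:7][O:3][CH:6]=[C:4]1[Si](C)(C)C` is a neutral ring of five atoms: C1, C4, C6, O3 and S7. Which bonds are new? You find two: C1-C4, between the carbon with the two methyl groups and the carbon with the silyl group, and O3-C6, between the oxygen and the carbon with the hydrogen. Which are gone? No pair of bonded atoms comes apart, but C1-S7 drops to a single bond, and C4-C6, a triple bond on the left, stands as a double bond in the ring. Electronic energies in the gas phase are used throughout; each reaction energy is taken between the separate, relaxed molecules of the two sides; only the level of the energy changes: the geometries are those of B3LYP-D3(BJ)/def2-SVP. This step's reaction energy is -44.2 kcal/mol at B3LYP/def2-SVP and -54.8 kcal/mol at B3LYP-D3(BJ)/def2-SVP; that is a shift of -10.6 kcal/mol. Over 679 counted steps of this class, shifts run from -10.6 kcal/mol to -6.5 kcal/mol in eight cases of ten, with a median of -8.7 kcal/mol; this step is among those counted and lies at the lower end of that span. With a further step of this class in hand, the reaction energy at B3LYP-D3(BJ)/def2-SVP is estimated as the one at B3LYP/def2-SVP less 8.7 kcal/mol; the margin is 2.2 kcal/mol, that span's farthest reach from its median; such a margin covers the move from one level to the other and says nothing of the error left at the second. This step by the rule: -44.2 kcal/mol less 8.7 kcal/mol comes to -52.9 kcal/mol; at B3LYP-D3(BJ)/def2-SVP the calculation gives -54.8 kcal/mol; 1.9 kcal/mol apart, inside the margin. Oxidised sulfur needs a larger basis than def2-SVP. On the same geometries the more reliable ωB97M-V/def2-TZVP gives this step a reaction energy of -42.3 kcal/mol.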